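On seeing the two structures, the forecaster thought of a sigmatropic shift, with the trimethylsilyl group walking one carbon around a five-membered ring. Let me lay out the drawing for you before we follow that thought. The reactant is `C[Si:5](C)(C)[C@H:8]1[CH:2]=[CH:6][CH:4]=[C:9]1[N+](=O)[O-]` and the product is `C[Si:5](C)(C)[C:9]1([N+](=O)[O-])[CH:8]=[CH:2][CH:6]=[CH:4]1`. In the reactant Si5 is bonded to the saturated ring carbon C8, and the nitro group stands on its neighbour C9. What has to change? The bond Si5-C8 breaks and the new bond Si5-C9 forms, so both groups end up on C9. In the same step C8-C2 and C4-C6 rise to double bonds, while C9-C4 and C6-C2 drop to single bonds.

Now put yourself in the forecaster's place, with no computer at hand. What should the barrier depend on? The forecaster reasoned that a silyl group would migrate readily, because silicon would offer long, polarizable bonds and tolerate a bridged geometry. It reasoned that the nitro group on C9 would help by stabilizing negative charge in the ring at the transition state. The forecaster argued that the product would still lie above the reactant, with silicon and nitro on one carbon and the nitro group out of conjugation with the diene. The forecaster concluded that the barrier would come from weighing the ease of migration and the nitro group's help against that cost at C9.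

And what would the transition state look like? The forecaster inferred a late transition state, since it should take after the less stable side. Both silicon-carbon distances should be stretched beyond a normal single bond. The forming bond Si5-C9 should be the shorter of the two.

Now you can open the calculation. What follows is electronic energy at ωB97M-V/def2-TZVP on geometries from B3LYP-D3(BJ)/def2-SVP in the gas phase wherever nothing else is named, with each barrier counted from the reactant at its lowest located minimum.

How high is the climb? The calculation gives a barrier of 14.2 kcal/mol in electronic energy above the reactant at its lowest located minimum at ωB97M-V/def2-TZVP//B3LYP-D3(BJ)/def2-SVP in the gas phase. The blind forecast of 14.0 kcal/mol for the barrier in electronic energy above the reactant at its lowest located minimum at ωB97M-V/def2-TZVP//B3LYP-D3(BJ)/def2-SVP in the gas phase lies 0.2 kcal/mol under the calculated value and counts as a hit. For the step as a whole you then have a reaction energy of 3.2 kcal/mol in electronic energy between the separate, relaxed molecules of the two sides at ωB97M-V/def2-TZVP//B3LYP-D3(BJ)/def2-SVP in the gas phase.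

How does the path run between the two ends? The path runs in one stage, through a saddle point with a single imaginary frequency of 282i cm-1. And what moves in that mode? Of the stretching of the two forming and breaking bonds in the imaginary mode, Si5-C9 makes up 50%.

Take the bond that breaks. Along the path you meet Si5-C8 at 1.97 Å at the reactant end of the path and Si5-C8 at 2.27 Å at the transition state. The forecast of 2.36 Å for Si5-C8 is 0.09 Å longer than the calculated value and counts as a hit.

Turn now to the new bond. The path offers Si5-C9 at 1.99 Å at the product end of the path and Si5-C9 at 2.26 Å at the transition state. The forecast of 2.24 Å for Si5-C9 is 0.02 Å shorter than the calculated value and counts as a hit. Set side by side, Si5-C9 at the transition state, 2.26 Å, and Si5-C8, 2.27 Å, are about the same.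

Lengths are one measure, and bond orders are the other. By bond order is meant the Wiberg bond order in the IAO basis, by charge the IAO charge, at B3LYP-D3(BJ)/def2-SVP. The silicon bridge carries an Si5-C9 bond order of 0.33 at the transition state and an Si5-C8 bond order of 0.33. What about the ring? Around it you find a C8-C2 bond order of 1.41 beside a C4-C6 bond order of 1.50. Two more ring bonds come with a C9-C4 bond order of 1.28 and a C6-C2 bond order of 1.38.

How far have the two bonds to silicon come? Si5-C9 has covered 47% of the way to its product bond order, and Si5-C8 has covered 56% of the way to its product bond order. On average the two forming and breaking bonds stand at 52% of their change in bond order, and the saddle point has a synchronicity of 0.92 at the transition state. On the look of the saddle point, the blind forecast that the transition state would be late does not hold: this is a central transition state.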